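`C[C@@:5]12C[C@@H]([N+](=O)[O-])[C@@H:9]([CH:8]=[N:1]1)[N:4]=[N:3]2`

In the reactant a methyl group and a methylene group sit on C5, while C9 carries one hydrogen and is joined to the carbon that bears the nitro group; the step as drawn is `C[C@@:5]12C[C@@H]([N+](=O)[O-])[C@@H:9]([CH:8]=[N:1]1)[N:4]=[N:3]2>>C[C:5]1=[N:1][CH:8]=[CH:9][C@H]([N+](=O)[O-])C1.[N:4]#[N:3]`. As drawn, from left to right, this step is a retro-Diels-Alder loss of dinitrogen from the bicyclic adduct of an azine and an alkene. C5 carries no hydrogen. The reactant `C[C@@:5]12C[C@@H]([N+](=O)[O-])[C@@H:9]([CH:8]=[N:1]1)[N:4]=[N:3]2` is a bicycle with C5 and C9 as its bridgeheads. Three two-atom bridges link them: N1 with C8, N3 with N4, and the methylene carbon with the nitro-bearing carbon. Two of these bridges are drawn with a double bond, C8-N1 and N3-N4. Two bonds break, C5-N3 and N4-C9, and N3 and N4 make up the dinitrogen `[N:4]#[N:3]`, in which N3-N4 rises to a triple bond. The other product, `C[C:5]1=[N:1][CH:8]=[CH:9][C@H]([N+](=O)[O-])C1`, is a six-membered ring with one nitrogen. On that side C5-N1 rises to a double bond, C9-C8 rises to a double bond, and C8-N1 drops to a single bond that links the two. No bond joins two atoms that were apart in the reactant. Electronic energies in the gas phase are used throughout; a reaction energy is the difference between the separate, relaxed molecules of the two sides; both levels are run on one set of geometries, from B3LYP-D3(BJ)/def2-SVP. From M06-2X/def2-TZVP to ωB97M-V/def2-TZVP this step's reaction energy goes from -39.5 kcal/mol to -37.3 kcal/mol; the shift is +2.2 kcal/mol. Among the 538 steps counted for this class, the shift has its median at +2.1 kcal/mol; +1.8 kcal/mol to +2.5 kcal/mol holds eight of ten; among those counted, this step lies inside that span. On a further step of the class, its reaction energy at M06-2X/def2-TZVP plus 2.1 kcal/mol stands for the one at ωB97M-V/def2-TZVP; the margin is 0.4 kcal/mol, as far as that span reaches from the median; it is the shift's spread that the margin measures: how near either level comes to the true value is another matter. Applied to this step, the rule turns -39.5 kcal/mol into -37.4 kcal/mol (plus 2.1 kcal/mol), where ωB97M-V/def2-TZVP gives -37.3 kcal/mol, 0.1 kcal/mol away, inside the margin.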